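`CC(C)C[C@@:6]1(C)[CH:7]=[CH:4][CH2:9][S:8]1(=O)=O>>CC(C)C/[C:6](C)=[CH:7]/[CH:4]=[CH2:9].O=[S:8]=O`

`C[C@@:6]1(c2ccc(C(F)(F)F)cc2)[CH:7]=[CH:4][CH2:9][S:8]1(=O)=O>>C/[C:6](c1ccc(C(F)(F)F)cc1)=[CH:7]\[CH:4]=[CH2:9].O=[S:8]=O`

Each of the two reactions drawn here, read from left to right, is a cheletropic loss of sulfur dioxide from a 3-sulfolene to a diene.

The ring is common to the isobutyl member and the 4-(trifluoromethyl)phenyl member: it has five atoms, four of them carbon and one sulfur, and the sulfur bears two oxygens. Read around the ring, S8 is bonded to C6, C6 to C7, C7 to C4, C4 to C9, and C9 back to S8, with the ring double bond between C7 and C4. C9 is a methylene carbon, C7 and C4 each carry one hydrogen, and C6 carries a methyl group in both members. Two bonds break in each reaction: C6-S8 and C9-S8. S8 leaves with its two oxygens as sulfur dioxide. In the carbon chain that remains, C6-C7 rises to a double bond, C4-C9 rises to a double bond, and C7-C4 drops to a single bond. The one group that is changed sits on C6, an atom of a breaking bond. The isobutyl member has an isobutyl group there, attached through its methylene carbon. The 4-(trifluoromethyl)phenyl member has a benzene ring attached directly to C6, with the trifluoromethyl group at the ring position opposite that attachment. The products of each reaction are sulfur dioxide and an open-chain diene, with C9 as its methylene end and C6 as its other end, bearing the methyl group and the changed group.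

Every barrier below is an electronic energy in the gas phase; at 1.0 kcal/mol or less a gap counts as too close to call; the zero of both barriers is the reactant at its lowest located minimum; the energies at both levels rest on the geometries optimised at B3LYP-D3(BJ)/def2-SVP.

At B3LYP-D3(BJ)/def2-SVP the calculation gives 22.5 kcal/mol for the isobutyl member and 18.0 kcal/mol for the 4-(trifluoromethyl)phenyl member: the two lie 4.5 kcal/mol apart, and the 4-(trifluoromethyl)phenyl member has the lower barrier.

At B3LYP-D3(BJ)/def2-TZVP one finds a barrier of 25.5 kcal/mol for the isobutyl member and of 21.9 kcal/mol for the 4-(trifluoromethyl)phenyl member; between the two lies a gap of 3.6 kcal/mol, the 4-(trifluoromethyl)phenyl member being the lower.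

Between B3LYP-D3(BJ)/def2-SVP and B3LYP-D3(BJ)/def2-TZVP the two barriers move by +3.0 kcal/mol (the isobutyl member) and +3.9 kcal/mol (the 4-(trifluoromethyl)phenyl member); the gap between the two, counted as the 4-(trifluoromethyl)phenyl member's barrier less the isobutyl member's, changes from -4.5 kcal/mol to -3.6 kcal/mol, by 0.9 kcal/mol.

Over 397 counted pairs, made of 293 reactions of this class, by size, the median move is 5.1 kcal/mol for a barrier and 0.5 kcal/mol for a gap, and eight gaps of ten move by 1.2 kcal/mol or less; where the gap is called at B3LYP-D3(BJ)/def2-SVP, in 225 pairs, the order holds at B3LYP-D3(BJ)/def2-TZVP in 183, turns in none and is too close to call in 42; this pair is one of those counted.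

For a further pair of this class, what the gap is at B3LYP-D3(BJ)/def2-SVP serves as the estimate at B3LYP-D3(BJ)/def2-TZVP, and eight of ten stay within 1.2 kcal/mol of that; a barrier by itself moves by 5.1 kcal/mol in the median, at least twice as far as a gap (0.5 kcal/mol); none of these numbers says how accurate either level is.

The gap of this pair moves by 0.9 kcal/mol, which lies within the 1.2 kcal/mol that covers eight cases of ten; the 4-(trifluoromethyl)phenyl member has the lower barrier at B3LYP-D3(BJ)/def2-SVP and at B3LYP-D3(BJ)/def2-TZVP alike: the order holds.

How often such an estimate holds was counted on some computed cases of the class; for further cases it may hold less often.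

Outside that comparison, on the same geometries, the more reliable ωB97M-V/def2-TZVP gives barriers of 36.0 kcal/mol for the isobutyl member and 32.5 kcal/mol for the 4-(trifluoromethyl)phenyl member.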